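The forecaster thought about a flow of electrons between two molecules on seeing this board. Let us write up what it saw: `C/[CH:2]=[CH:5]\[CH:4]=[O:9].CO[CH:8]=[CH2:1]>>CO[C@@H:8]1[O:9][CH:4]=[CH:5][C@@H:2](C)[CH2:1]1`. As drawn, from left to right, this step is a hetero-Diels-Alder reaction of a heterodiene with an alkene. Partner A is `C/[CH:2]=[CH:5]\[CH:4]=[O:9]`, which bears C2, C4, C5 and O9, and partner B is `[CH2:1]=[CH:8]OC`, which bears C1 and C8.

We start with what the drawing alone tells us, and we take our time over it. In partner A the atoms O9, C4, C5 and C2 run as an unbroken chain, and C2 carries a methyl group. In partner B a methoxy group stands on C8, and C1 is the methylene end. Two bonds form, C2-C1 and O9-C8, and a ring of six atoms closes in the product. Within that ring C5-C4 gains double-bond character, while C2-C5, C4-O9 and C1-C8 each drop to a single bond.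

Now the forecaster's line of thought, as we can retrace it. The forecaster reasoned that the methoxy group on C8 should push electron density onto C1. It reasoned that electrons should run from partner B into the carbonyl of partner A. The forecaster expected C1 to attack the electrophilic carbon C2, so C2-C1 should be well developed at the transition state. O9-C8 should trail that bond and stay long. The forecaster judged the pairing of the two partners weak, and it inferred its barrier from that weakness. The methyl group on C2 should add a small cost at the carbon that must form the shorter bond. The forecaster concluded that the transition state should lie early, since the product bonds would be only partly formed. It guessed a number for the barrier and for each of the two lengths.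

Now we open the calculation and take one quantity at a time, beginning with the geometry of the saddle point. The optimised structure has C2-C1 at 1.95 Å at the transition state. The forecast of 2.08 Å for C2-C1 turned out 0.13 Å too long, which counts as a hit. On the oxygen side we find O9-C8 at 2.51 Å. The forecast of 2.55 Å for O9-C8 turned out 0.04 Å too long, which counts as a hit. For scale, the ring of the product carries C2-C1 at 1.54 Å at the product end of the path and O9-C8 at 1.43 Å.

Those are distances, and our next question is how much bonding each one holds. We need a yardstick for that. The bond orders are of Wiberg's kind, in the IAO basis and the charges are IAO charges, at B3LYP-D3(BJ)/def2-SVP. At the saddle point we find a C2-C1 bond order of 0.53 at the transition state and an O9-C8 bond order of 0.15. Within partner A the calculation has a C4-O9 bond order of 1.53, a C2-C5 bond order of 1.32 and a C5-C4 bond order of 1.38. Within partner B stands a C1-C8 bond order of 1.39. Let us now put the two new bonds on a common scale. C2-C1 stands at 53% of its change in bond order, and O9-C8 stands at 17% of its change in bond order. On average the two forming bonds stand at 35% of their change in bond order. The blind forecast that the transition state would be early holds: the transition state is early. The path runs in one stage, and along the path C2-C1 changes before O9-C8.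

The frontier orbitals are next on the board, one partner at a time. Partner B brings the HOMO of partner B at -6.1 eV at B3LYP-D3(BJ)/def2-SVP and the LUMO of partner B at 0.7 eV at B3LYP-D3(BJ)/def2-SVP. Partner A brings the HOMO of partner A at -6.9 eV at B3LYP-D3(BJ)/def2-SVP and the LUMO of partner A at -1.9 eV at B3LYP-D3(BJ)/def2-SVP. The gap from the HOMO of partner B to the LUMO of partner A at B3LYP-D3(BJ)/def2-SVP, 4.3 eV, is smaller than the gap from the HOMO of partner A to the LUMO of partner B at B3LYP-D3(BJ)/def2-SVP, 7.6 eV. We turn to the charge on each partner. Partner B has given up 0.29 e of charge at the transition state, and partner A has taken up 0.29 e of charge at the transition state.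

So far we have talked about shapes, bonds and orbitals, and energies need a convention of their own. What follows is electronic energy at ωB97M-V/def2-TZVP on geometries from B3LYP-D3(BJ)/def2-SVP in the gas phase, with each barrier counted from the complex of the two partners, wherever nothing else is named. Each partner must change shape to reach the saddle point, and that has a price. The electronic distortion energy of partner B at B3LYP-D3(BJ)/def2-SVP in the gas phase, 12.1 kcal/mol, is smaller than that of partner A, 22.4 kcal/mol. Against that price stands an electronic interaction energy of -20.4 kcal/mol between the two distorted partners at the transition state at B3LYP-D3(BJ)/def2-SVP in the gas phase. For the step from one end to the other, the calculation gives a -31.4 kcal/mol reaction energy at ωB97M-V/def2-TZVP//B3LYP-D3(BJ)/def2-SVP in the gas phase, in electronic energy, between the minima at the two ends of the path.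

A question for the board: what does a surrounding continuum do to the climb? At B3LYP-D3(BJ)/def2-SVP, in electronic energy, the SMD (solvation model based on density) continuum model of acetonitrile in place of the gas phase moves the barrier, counted from the separated molecules, by 0.2 kcal/mol: the two values count as about the same. At B3LYP-D3(BJ)/def2-SVP, in electronic energy, the SMD (solvation model based on density) continuum model of toluene in place of the gas phase moves the barrier, counted from the separated molecules, by 0.3 kcal/mol: the two values count as about the same.

The height of the climb itself is the last item we take up. On the geometries optimised at B3LYP-D3(BJ)/def2-SVP, the saddle point's and those of the minima on both sides, the barrier in electronic energy above the complex of the two partners in the gas phase comes to 18.2 kcal/mol at B3LYP-D3(BJ)/def2-SVP, 20.7 kcal/mol at M06-2X/6-311+G(d,p), 15.6 kcal/mol at PBE0-D3(BJ)/def2-SVP, 22.6 kcal/mol at ωB97X-D/def2-TZVP and 22.5 kcal/mol at ωB97M-V/def2-TZVP. The blind forecast of 20.0 kcal/mol for the barrier in electronic energy above the complex of the two partners at ωB97M-V/def2-TZVP//B3LYP-D3(BJ)/def2-SVP in the gas phase turned out 2.5 kcal/mol too low.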